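As drawn, the diene `CO[C:7]1=[CH:3][CH:6]=[CH:5]C1` is a carbon ring with a methoxy group on it. Its diene carbons run C7, C3, C6, C5; C7 bears the methoxy group, and a ring methylene joins C7 to C5. The alkene `N#C/[CH:4]=[CH:1]/Cl` carries a cyano group on C4 and a chlorine on C1. In the product `CO[C@:7]12[CH:3]=[CH:6][C@H:5](C1)[C@H:1](Cl)[C@H:4]2C#N` C7-C4 forms and C5-C1 forms. C3-C6 rises to a double bond, while C7-C3, C6-C5 and C4-C1 each drop to a single bond. The reacting atoms form a ring of six atoms at the transition state, which is endo.

The forecaster reasoned that the methoxy group should push up the filled frontier orbital of the diene and weight it toward C5. It reasoned that the cyano group should pull down the empty orbital of the alkene and leave C1 as the electrophilic end. The two new bonds would then pair the reactive ends, which should keep the barrier down. The forecaster argued that a ring-locked diene would pay no conformational price. For the reaction energy, the forecaster expected a strong release from trading two pi bonds for two sigma bonds, and it thought that the substituents gathered on the new skeleton would trim that release.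

On the convention for the energies: what follows is electronic energy at ωB97M-V/def2-TZVP on geometries from B3LYP-D3(BJ)/def2-SVP in the gas phase wherever nothing else is named, with each barrier counted from the separated molecules. The calculation gives a barrier of 12.5 kcal/mol in electronic energy above the separated molecules at ωB97M-V/def2-TZVP//B3LYP-D3(BJ)/def2-SVP in the gas phase. The blind forecast of 16.0 kcal/mol for the barrier in electronic energy above the separated molecules at ωB97M-V/def2-TZVP//B3LYP-D3(BJ)/def2-SVP in the gas phase came out 3.5 kcal/mol too high. Across the step the computed change is a reaction energy of -30.0 kcal/mol in electronic energy between the separate, relaxed molecules of the two sides at ωB97M-V/def2-TZVP//B3LYP-D3(BJ)/def2-SVP in the gas phase. Concerning this quantity, the blind forecast of -33.0 kcal/mol for the reaction energy in electronic energy between the separate, relaxed molecules of the two sides at ωB97M-V/def2-TZVP//B3LYP-D3(BJ)/def2-SVP in the gas phase came out 3.0 kcal/mol too low.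

The same saddle point can be quoted in other kinds of energy. Going from electronic energy to electronic energy with zero-point energy at B3LYP-D3(BJ)/def2-SVP in the gas phase raises the barrier, counted from the separated molecules, by 1.7 kcal/mol. For the thermal correction, going from electronic energy to enthalpy at B3LYP-D3(BJ)/def2-SVP in the gas phase moves the barrier, counted from the separated molecules, by 1.0 kcal/mol, which counts as about the same. The free energy of activation is the free-energy difference between the saddle point and the reference state, with thermal and entropic terms included at a stated temperature and standard state. Going from electronic energy to free energy (harmonic, 1 atm) at B3LYP-D3(BJ)/def2-SVP in the gas phase raises the barrier, counted from the separated molecules, by 14.9 kcal/mol. With the harmonic treatment the result is a barrier of 27.4 kcal/mol in free energy (harmonic, 1 atm) above the separated molecules at ωB97M-V/def2-TZVP//B3LYP-D3(BJ)/def2-SVP in the gas phase. Treating the low modes differently leads to a barrier of 27.8 kcal/mol in free energy (low modes after Grimme, 1 atm) above the separated molecules at ωB97M-V/def2-TZVP//B3LYP-D3(BJ)/def2-SVP in the gas phase. Changing the standard state yields a barrier of 25.5 kcal/mol in free energy (harmonic, 1 M) above the separated molecules at ωB97M-V/def2-TZVP//B3LYP-D3(BJ)/def2-SVP in the gas phase.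

The level of theory remains to be varied: with the saddle point and the minima on both sides kept as optimised at B3LYP-D3(BJ)/def2-SVP, the barrier in electronic energy above the separated molecules in the gas phase comes to 6.6 kcal/mol at B3LYP-D3(BJ)/def2-SVP, 5.6 kcal/mol at B3LYP-D3(BJ)/6-31G(d), 10.4 kcal/mol at ωB97X-D/def2-SVP, 14.3 kcal/mol at ωB97X-D/def2-TZVP and 12.5 kcal/mol at ωB97M-V/def2-TZVP. Against the geometry's own level, going from B3LYP-D3(BJ)/def2-SVP to ωB97X-D/def2-SVP//B3LYP-D3(BJ)/def2-SVP, in electronic energy in the gas phase, raises the barrier, counted from the separated molecules, by 3.8 kcal/mol. With the other basis, going from B3LYP-D3(BJ)/def2-SVP to ωB97X-D/def2-TZVP//B3LYP-D3(BJ)/def2-SVP, in electronic energy in the gas phase, raises the barrier, counted from the separated molecules, by 7.7 kcal/mol.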